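Notes on this step, for later. Bonds to account for in `CC(C)(c1cccc(F)c1)[C:7]#[CH:5].C[B:8](Cl)[Cl:9]>>CC(C)(c1cccc(F)c1)/[C:7](=[CH:5]/[Cl:9])[B:8](C)Cl`: C7-B8 forms, C5-Cl9 forms, B8-Cl9 breaks. The alkyne is `[CH:5]#[C:7]C(C)(C)c1cccc(F)c1`. Its terminal carbon C5 carries the hydrogen, and C7 carries a quaternary carbon with two methyl groups and a fluorophenyl ring, the fluorine meta to the attachment. The boron partner is `C[B:8](Cl)[Cl:9]`: B8 holds a methyl group and two chlorines, and Cl9 is the chlorine that moves from boron to carbon. The product is `C[B:8](Cl)/[C:7](=[CH:5]\[Cl:9])C(C)(C)c1cccc(F)c1`. In it C7 is bonded to B8, which keeps its methyl group and the other chlorine, and C5 is bonded to Cl9 and keeps its hydrogen. In the alkyne C7-C5 is a triple bond; in the product it is a double bond. So the two new bonds stand on neighbouring atoms of the old triple bond, and Cl9 has to get from B8 across to C5.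

The step drawn here, read from left to right, is a haloboration of an alkyne, boron and the halogen adding to one side over four centres.

The drawing gives the atoms and their connections, and the rest has to come from the calculation. What the structures leave open is the height of the barrier, the place of the transition state and the timing of the bonds. Conventions to keep straight: unless the sentence names something else, read every energy as electronic energy at B3LYP-D3(BJ)/def2-SVP in the gas phase and every barrier as measured from the complex of the two partners. Also, the bond orders are of Wiberg's kind, in the IAO basis.

Take the four atoms B8, C7, C5 and Cl9 along the path: at 24% of the stretch of the path in which the bonds change, the electronic energy at B3LYP-D3(BJ)/def2-SVP in the gas phase is 19.8 kcal/mol above the complex of the two partners, with C7-B8 at 2.04 Å (bond order 0.31), C5-Cl9 at 2.65 Å (0.03), B8-Cl9 at 1.85 Å (0.95).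

Where does the transition state lie? 41% of the stretch of the path in which the bonds change lies before the transition state. How far have the bond changes come at the transition state? Judged by how far the bond changes have come, the transition state is early. The climb to that saddle point comes out as a 23.4 kcal/mol barrier above the complex of the two partners, in electronic energy at B3LYP-D3(BJ)/def2-SVP in the gas phase. Beside it stands a 25.1 kcal/mol barrier above the complex of the two partners, in electronic energy at ωB97M-V/def2-TZVP//B3LYP-D3(BJ)/def2-SVP in the gas phase.

The path runs in one stage. Do the two bonds at Cl9 change together or one after the other? Along the path C5-Cl9 and B8-Cl9 change together. Where does C7-B8 stand against those two? C7-B8 reaches half of its change at 34% of the stretch of the path in which the bonds change; C5-Cl9 reaches half of its change at 52% of that stretch; B8-Cl9 reaches half of its change at 53% of that stretch.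

Now Cl9 again, with its bonds to B8 and C5: at 50% of the stretch of the path in which the bonds change, the electronic energy at B3LYP-D3(BJ)/def2-SVP in the gas phase is 21.6 kcal/mol above the complex of the two partners, with C7-B8 at 1.65 Å (bond order 0.74), C5-Cl9 at 2.28 Å (0.47), B8-Cl9 at 2.05 Å (0.66). The point at 50% of that stretch is not the path's end: its energy stands 30.9 kcal/mol above the minimum at the product end of the path. The step has a -9.3 kcal/mol reaction energy between the minima at the two ends of the path, in electronic energy at B3LYP-D3(BJ)/def2-SVP in the gas phase.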